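`COC(=O)[C@@:6]12C[C@H](Br)[C@@H:9]([CH:8]=[CH:7]1)[O:5][C:4]2=O`

Look at the structures as drawn before anything else. C6 is a quaternary carbon and carries the ester group. C4 is the lactone carbonyl carbon, bound to C6 and to O5. C9 holds O5 at the other end of that bridge, and right next to C9 sits the carbon that bears the bromine. Now you can read the step itself: `COC(=O)[C@@:6]12C[C@H](Br)[C@@H:9]([CH:8]=[CH:7]1)[O:5][C:4]2=O>>COC(=O)[C:6]1=[CH:7][CH:8]=[CH:9][C@@H](Br)C1.O=[C:4]=[O:5]`. As drawn, from left to right, this step is a retro-Diels-Alder loss of carbon dioxide from the bicyclic adduct of a 2-pyrone and an alkene.

What changes? You can see that C6-C4 breaks and C9-O5 breaks, so two bonds go and carbon dioxide leaves. In the ring, C7-C8 drops to a single bond, while C6-C7 rises to a double bond and C8-C9 rises to a double bond. O5-C4 rises to a double bond in the carbon dioxide. What remains is a six-membered ring holding a diene. The ester group stays on C6, at one end of that diene.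

What did a forecaster make of these structures, with no numbers at hand? The forecaster reasoned that the ester group would conjugate with the forming double bond and lower the barrier somewhat. It thought the stability of carbon dioxide and a diene conjugated with the ester should make the step downhill in electronic energy.

That leaves you two things to check: the height of the climb and where the step ends. Energies are given in electronic energy at ωB97M-V/def2-TZVP//B3LYP-D3(BJ)/def2-SVP in the gas phase and a barrier is counted from the reactant at its lowest located minimum, unless something else is named. So how high is the climb? The calculation gives a barrier of 38.0 kcal/mol at ωB97M-V/def2-TZVP//B3LYP-D3(BJ)/def2-SVP in the gas phase, in electronic energy, above the reactant at its lowest located minimum. The blind forecast of 32.0 kcal/mol for the barrier in electronic energy above the reactant at its lowest located minimum at ωB97M-V/def2-TZVP//B3LYP-D3(BJ)/def2-SVP in the gas phase lies 6.0 kcal/mol under the calculated value.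

From where do you count? The minimum at the reactant end of the path is a starting point of its own, and from it you get a barrier of 38.0 kcal/mol at ωB97M-V/def2-TZVP//B3LYP-D3(BJ)/def2-SVP in the gas phase, in electronic energy, above the minimum at the reactant end of the path.

Now keep the geometries and change the level. What do you get? On the geometries optimised at B3LYP-D3(BJ)/def2-SVP, the saddle point's and those of the minima on both sides, the barrier in electronic energy above the reactant at its lowest located minimum in the gas phase comes to 30.8 kcal/mol at B3LYP-D3(BJ)/def2-SVP, 39.7 kcal/mol at M06-2X/6-31G(d), 36.1 kcal/mol at PBE0-D3(BJ)/def2-SVP and 38.0 kcal/mol at ωB97M-V/def2-TZVP. How far does each level move from the one that made the geometries? Take the first comparison: with B3LYP-D3(BJ)/def2-SVP as the reference, M06-2X/6-31G(d)//B3LYP-D3(BJ)/def2-SVP gives a barrier, counted from the reactant at its lowest located minimum, that is 8.9 kcal/mol higher, in electronic energy in the gas phase. Next comes the second: with B3LYP-D3(BJ)/def2-SVP as the reference, PBE0-D3(BJ)/def2-SVP//B3LYP-D3(BJ)/def2-SVP gives a barrier, counted from the reactant at its lowest located minimum, that is 5.3 kcal/mol higher, in electronic energy in the gas phase.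

Last, surround the molecule with a medium. Four continuum settings remain. In the first, the barrier, counted from the reactant at its lowest located minimum, falls by 1.1 kcal/mol on the way from the gas phase into a conductor-like polarizable continuum model of acetonitrile, at B3LYP-D3(BJ)/def2-SVP, in electronic energy. In the second, the barrier, counted from the reactant at its lowest located minimum, moves by 0.8 kcal/mol on the way from the gas phase into the SMD (solvation model based on density) continuum model of acetonitrile, at B3LYP-D3(BJ)/def2-SVP, in electronic energy: the two values count as about the same. In the third, the barrier, counted from the reactant at its lowest located minimum, moves by 0.5 kcal/mol on the way from the gas phase into a conductor-like polarizable continuum model of toluene, at B3LYP-D3(BJ)/def2-SVP, in electronic energy: the two values count as about the same. In the fourth, the barrier, counted from the reactant at its lowest located minimum, moves by 0.3 kcal/mol on the way from the gas phase into the SMD (solvation model based on density) continuum model of toluene, at B3LYP-D3(BJ)/def2-SVP, in electronic energy: the two values count as about the same.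

Where does the step lead? The path ends with a reaction energy of -14.2 kcal/mol at ωB97M-V/def2-TZVP//B3LYP-D3(BJ)/def2-SVP in the gas phase, in electronic energy, between the minima at the two ends of the path. The geometry's own level gives a reaction energy of -19.8 kcal/mol at B3LYP-D3(BJ)/def2-SVP in the gas phase, in electronic energy, between the minima at the two ends of the path. The separate molecules show a reaction energy of -9.6 kcal/mol at ωB97M-V/def2-TZVP//B3LYP-D3(BJ)/def2-SVP in the gas phase, in electronic energy, between the separate, relaxed molecules of the two sides. The blind forecast of -12.0 kcal/mol for the reaction energy in electronic energy between the separate, relaxed molecules of the two sides at ωB97M-V/def2-TZVP//B3LYP-D3(BJ)/def2-SVP in the gas phase lies 2.4 kcal/mol under the calculated value.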